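I begin with the drawing: `Cl/[CH:4]=[CH:3]/[CH:6]=[CH2:1].Fc1cccc(C[CH:8]=[O:9])c1>>Fc1cccc(C[C@@H:8]2[CH2:1][CH:6]=[CH:3][C@H:4](Cl)[O:9]2)c1`. That is the chloro member. Its diene is `[CH2:1]=[CH:6]/[CH:3]=[CH:4]/Cl`, and its aldehyde is `[O:9]=[CH:8]Cc1cccc(F)c1`. Chlorine sits on C4. C4 gains a bond here, to O9. The hydrogen member has the diene `[CH2:1]=[CH:6][CH:3]=[CH2:4]` and the same aldehyde, with hydrogen in that place on C4. That is the one change. C1 carries no group in either diene. C8 bears a methylene linked to the fluorinated ring. Two bonds form in each member: C1-C8 and C4-O9. C8-O9, C1-C6 and C3-C4 drop to single bonds, and C3-C6 rises to a double bond. The group I changed sits directly on an atom that gains a bond.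

What would a chlorine there do? The forecaster reasoned that C1-C8 would form ahead of C4-O9, with positive charge gathering on C4. Chlorine lone pairs would then donate into the emptying orbital at C4, and oxygen and chlorine on one carbon would settle into a stabilizing geminal arrangement. Inductive withdrawal by chlorine should weaken the main orbital interaction, and a repulsion between lone pairs should work against the donation too. The forecaster judged that the donation and the geminal effect would outweigh these. It expected the chloro member to have the lower barrier, and it guessed a size for the gap.

Time for energies: here the level is ωB97M-V/def2-TZVP//B3LYP-D3(BJ)/def2-SVP in the gas phase, energies are told in electronic energy and a barrier is measured from the separated molecules, save where something else is named. The blind forecast that the chloro member would have the lower barrier holds: the barrier in electronic energy above the separated molecules at ωB97M-V/def2-TZVP//B3LYP-D3(BJ)/def2-SVP in the gas phase for the chloro member, 22.5 kcal/mol, is lower than that for the hydrogen member, 24.2 kcal/mol. Now the size of the gap. The blind forecast of 1.5 kcal/mol for the gap by which the chloro member would lie below the other, both barriers taken in electronic energy above the separated molecules at ωB97M-V/def2-TZVP//B3LYP-D3(BJ)/def2-SVP in the gas phase, came out 0.2 kcal/mol too small, which counts as a hit. Going from the hydrogen member to the chloro member, the barrier in electronic energy above the separated molecules at ωB97M-V/def2-TZVP//B3LYP-D3(BJ)/def2-SVP in the gas phase of the chloro member lies 1.7 kcal/mol below that of the hydrogen member.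

Now I open the two transition states. In each member the reacting atoms form a ring of six atoms, endo. By bond order is meant the Wiberg bond order in the IAO basis, by charge the IAO charge, at B3LYP-D3(BJ)/def2-SVP. The chlorine stands on C4. The bond I ask about now is C4-O9. C4-O9 at the transition state of the hydrogen member, 2.06 Å, is shorter than that bond at the transition state of the chloro member, 2.15 Å. Then the bond at the end of the diene that carries no group. C1-C8 at the transition state of the hydrogen member, 2.03 Å, is longer than that bond at the transition state of the chloro member, 1.93 Å. Inside the chloro member, at the transition state of the chloro member, C4-O9 is less advanced than C1-C8. I place each member on the path. The transition state of the chloro member is early, and the transition state of the hydrogen member is central.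

Next I look at C4 itself, the atom that carries the change. The charge on C4 at the transition state of the hydrogen member, -0.13 e, is more negative than that at the transition state of the chloro member, -0.03 e. I check the two carbons of the new carbon-carbon bond as well. For those atoms, the two members are about the same in the charge on C1 and the charge on C8, all at the transition state.

Where does the step end? The reaction energy in electronic energy between the separate, relaxed molecules of the two sides at ωB97M-V/def2-TZVP//B3LYP-D3(BJ)/def2-SVP in the gas phase for the chloro member, -31.4 kcal/mol, is lower than that for the hydrogen member, -28.5 kcal/mol. I look once more at the barriers. The barrier in electronic energy above the separated molecules at B3LYP-D3(BJ)/def2-SVP in the gas phase for the chloro member, 15.6 kcal/mol, is lower than that for the hydrogen member, 17.5 kcal/mol.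

I have one question left. Does the C1-C8 distance go along with the barrier here?

In this pair the lower barrier in electronic energy above the separated molecules at ωB97M-V/def2-TZVP//B3LYP-D3(BJ)/def2-SVP in the gas phase goes with the shorter C1-C8 distance at the transition state.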